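The 3-pyridyl member: `C[C:1](=[O:7])/[CH:6]=[C:9](/c1cccnc1)[CH3:4]>>C/[C:1]([OH:7])=[CH:6]/[C:9](c1cccnc1)=[CH2:4]`

The methoxy member: `CO/[C:9]([CH3:4])=[CH:6]/[C:1](C)=[O:7]>>CO[C:9](=[CH2:4])/[CH:6]=[C:1](/C)[OH:7]`

Taken from left to right as drawn, the one reaction is a [1,5] sigmatropic shift of hydrogen from a methyl group, cis to the carbonyl group, to the oxygen of an enone or enal, giving a dienol and so is the other.

Same in both: one labelled chain, O7 on C1, C1 on C6, C6 on C9, C9 on C4, with a methyl group on C1. The left-hand side of each is an enone whose C4 is a methyl carbon carrying H4. The right-hand side of each is a dienol with the former H4 on O7 and C4 as a methylene end. Bond changes, the same for both: H4-O7 is new on the right, and H4-C4 is gone. C4-C9 rises to a double bond, and C6-C1 rises to a double bond. C9-C6 drops to a single bond, and C1-O7 drops to a single bond. The one group that is changed stands on C9. In the 3-pyridyl member it is the 3-pyridyl group, a six-membered ring with one nitrogen, joined to C9 through a ring carbon that has one ring carbon between it and that nitrogen. In the methoxy member it is the methoxy group, joined to C9 through its oxygen. On both sides of each reaction the group sits on C9, an atom whose bonds change, as C9 is an end of both C4-C9 and C9-C6. C1 and O7 lie further off.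

The structures of reactants and products were optimised once, at B3LYP-D3(BJ)/def2-SVP, and both levels use them; a difference of 1.0 kcal/mol or less is too close to call; above that, the lower reaction energy is the more negative or less positive one; gas phase and electronic energy are common to the four reaction energies; right-hand side less left-hand side, taken between the reactant and the product, each at its lowest located minimum: that is either member's reaction energy.

At B3LYP/def2-SVP the 3-pyridyl member shows a reaction energy of 11.4 kcal/mol, the methoxy member one of 9.5 kcal/mol: the methoxy member is lower in reaction energy by 1.9 kcal/mol.

For the reaction energy at B3LYP-D3(BJ)/def2-SVP the calculation returns 10.1 kcal/mol for the 3-pyridyl member and 9.4 kcal/mol for the methoxy member; with a difference of 0.7 kcal/mol no lower member is named.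

Subtracting the 3-pyridyl member's reaction energy from the methoxy member's gives the energy of a formal exchange: the methoxy member's reaction forwards, the 3-pyridyl member's backwards.

The step from B3LYP/def2-SVP to B3LYP-D3(BJ)/def2-SVP changes the reaction energy of the 3-pyridyl member by -1.3 kcal/mol and that of the methoxy member by -0.1 kcal/mol; the difference between the two changes by 1.2 kcal/mol, from -1.9 kcal/mol to -0.7 kcal/mol.

For this class the count runs over 75 pairs, which draw on 67 reactions: 0.4 kcal/mol is the median size of a difference's change, 0.4 kcal/mol that of a reaction energy's shift; in eight pairs out of ten the change is 1.0 kcal/mol or less; of 49 pairs with a lower member at B3LYP/def2-SVP, that member is still the lower at B3LYP-D3(BJ)/def2-SVP in 34, the other one in none, and the call is too close in 15; this pair is part of that count.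

For a pair of the class that was not counted, the difference at B3LYP/def2-SVP serves as the estimate at B3LYP-D3(BJ)/def2-SVP, to within 1.0 kcal/mol eight times out of ten; the ranking is kept in 34 of 49 ranked pairs; for a single reaction energy the median shift, 0.4 kcal/mol, is not above the 0.4 kcal/mol by which a difference changes; agreement between the two settings is counted; the accuracy of either level is a separate matter.

In this pair the difference changes by 1.2 kcal/mol, outside the rule's 1.0 kcal/mol; at B3LYP/def2-SVP the lower reaction energy belongs to the methoxy member; at B3LYP-D3(BJ)/def2-SVP the call is too close.

How often such an estimate holds was counted on some computed cases of the class; for further cases it may hold less often.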